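The problem concerns the rearrangement `C[CH:11]([OH:7])[CH2:5][CH:3]=[O:6]>>C[C:11](=[O:7])[CH2:5][CH2:3][OH:6]`, in which the reactant `CC(O)CC=O` gives the single product `CC(=O)CCO`. How high is the barrier, and where between the two sides does the transition state stand? What follows is electronic energy at B3LYP-D3/TZVP in the gas phase wherever nothing else is named, with each barrier counted from the reactant as the data set optimised it on its own. Bond orders and charges are ours, at B3LYP-D3(BJ)/def2-SVP on the geometries of the RGD1 data set; the energies are that set's own, at B3LYP-D3/TZVP; the set assigned the saddle point to this reaction with a trained classifier, and it reports no path followed from it at a DFT level.

The solution begins with the drawn structures. In the reactant, C11 carries H11 and the hydroxyl oxygen O7, which holds H7; the neighbouring methylene carbon C5 carries H5; beyond it stands the aldehyde carbon C3 with its oxygen O6. In the product, C11 and O7 make up a ketone, the former H11 sits on C5, the former H5 sits on C3, and the former H7 sits on O6. Three hydrogen atoms therefore change partners. C11-H11 breaks and C5-H11 forms. C5-H5 breaks and C3-H5 forms. O7-H7 breaks and O6-H7 forms. C11-O7 rises to a double bond, and C3-O6 drops to a single bond. The reacting atoms form a ring of eight atoms at the transition state.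

Three questions are open. How far has each of the three transfers come at the saddle point? What has become of the two carbon-oxygen bonds there? And what does the whole cost?

A word on terms is needed: by bond order is meant the Wiberg bond order in the IAO basis, by charge the IAO charge, at B3LYP-D3(BJ)/def2-SVP on the data set's geometries. For H5, between C5 and C3, the calculation gives C5-H5 with a bond order of 0.15 at the transition state and C3-H5 with a bond order of 0.70. As shares of the change, C5-H5 has made 83% of its change in bond order, and C3-H5 has made 74% of its change in bond order. For H11, between C11 and C5, the calculation gives C11-H11 with a bond order of 0.61 and C5-H11 with a bond order of 0.22. How do the two events at C5 compare? C5-H5 is further along than C5-H11 at the transition state, and at the transition state, C11-H11 is less advanced than C3-H5. For H7, between the two oxygen atoms, at the transition state, O6-H7 and O7-H7 are about equally far along, and at the transition state, C3-H5 is further along than O6-H7. The distances at the saddle point are C5-H11 at 1.61 Å and O6-H7 at 1.43 Å and C3-H5 at 1.18 Å and C11-H11 at 1.23 Å and O7-H7 at 1.08 Å and C5-H5 at 1.79 Å at the transition state.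

For the two carbon-oxygen bonds the calculation finds C11-O7 with a bond order of 1.15 and C3-O6 with a bond order of 1.23.

Where does that place the transition state as a whole? Over the six bonds to hydrogen, on average the several forming and breaking bonds stand at 46% of their change in bond order, and the saddle point is central.

There remains the energy. For the forward direction the calculation gives a barrier of 74.0 kcal/mol in electronic energy at B3LYP-D3/TZVP in the gas phase (above the reactant as the data set optimised it on its own). Between the two sides it gives a -4.1 kcal/mol reaction energy in electronic energy at B3LYP-D3/TZVP in the gas phase (between the molecules of the two sides, each as the data set optimised it on its own). For the way back it gives a reverse barrier of 78.1 kcal/mol in electronic energy at B3LYP-D3/TZVP in the gas phase (above the product as the data set optimised it on its own).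

The answer: a barrier of 74.0 kcal/mol in electronic energy at B3LYP-D3/TZVP in the gas phase (above the reactant as the data set optimised it on its own); a central transition state.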